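Start with the frontier orbitals of the two molecules in `F[C:2]Cl.Clc1ccc([SiH3:4])cc1>>F[C@@H:2](Cl)[SiH2:4]c1ccc(Cl)cc1`. Partner A is `F[C:2]Cl`, which bears C2, and partner B is `[SiH3:4]c1ccc(Cl)cc1`, which bears Si4 and H4. Partner A brings the HOMO of partner A at -7.6 eV at B3LYP-D3(BJ)/def2-SVP and the LUMO of partner A at -3.0 eV at B3LYP-D3(BJ)/def2-SVP. Partner B brings the HOMO of partner B at -6.9 eV at B3LYP-D3(BJ)/def2-SVP and the LUMO of partner B at -1.0 eV at B3LYP-D3(BJ)/def2-SVP. Which filled orbital lies closer to which empty one? The gap from the HOMO of partner A to the LUMO of partner B at B3LYP-D3(BJ)/def2-SVP, 6.6 eV, is larger than the gap from the HOMO of partner B to the LUMO of partner A at B3LYP-D3(BJ)/def2-SVP, 3.9 eV.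

As drawn, from left to right, this step is an insertion of a singlet carbene into the Si-H bond of a hydrosilane.

What has to change in the structures? C2 carries a fluorine and a chlorine and has no hydrogen on it. Si4 carries a benzene ring, with a chlorine para to the silicon, and three hydrogens, one of which is H4. Two bonds form, C2-Si4 and C2-H4, and one breaks, Si4-H4. All the new bonding therefore centres on C2.

Does the path pass through an intermediate, or do all three bonds change in one stretch? Along the path the bonds change in one stage.

What does the saddle point look like, then? The optimised structure has lengths of 2.18 Å for C2-Si4 and 1.83 Å for C2-H4 and 1.56 Å for Si4-H4 at the transition state, and it carries a single imaginary frequency of 296i cm-1. Which bond does most of the moving in that mode? Of the three, the answer is the bond to the migrating hydrogen: of the stretching of the three forming and breaking bonds in the imaginary mode, C2-H4 makes up 78%.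

For comparison, partner B enters with Si4-H4 at 1.49 Å at the reactant end of the path. The product carries C2-Si4 at 1.92 Å at the product end of the path and C2-H4 at 1.10 Å.

How far has each bond come at the saddle point? The charges are IAO charges and the bond orders are of Wiberg's kind, in the IAO basis, at B3LYP-D3(BJ)/def2-SVP. C2-Si4 has covered 49% of the way to its product bond order at the transition state, and C2-H4 has covered 31% of the way to its product bond order. Si4-H4 has covered 35% of the way to its product bond order. Comparing the bonds on C2, C2-Si4 is further along than C2-H4 at the transition state. For the two bonds to H4, at the transition state, Si4-H4 and C2-H4 are about equally far along.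

Where does the saddle point lie between the two ends? On average the three forming and breaking bonds stand at 38% of their change in bond order at the transition state, and this is an early transition state.

Which partner gives up electrons on the way there? Partner B has given up 0.10 e of charge at the transition state, and partner A has taken up 0.10 e of charge at the transition state.

How high is the climb? Here the level is ωB97M-V/def2-TZVP//B3LYP-D3(BJ)/def2-SVP in the gas phase, energies are told in electronic energy and a barrier is measured from the complex of the two partners, save where something else is named. The calculation gives a barrier of 8.2 kcal/mol at ωB97M-V/def2-TZVP//B3LYP-D3(BJ)/def2-SVP in the gas phase, in electronic energy, above the complex of the two partners.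

And where does the step end? Beyond the saddle point comes a reaction energy of -64.7 kcal/mol at ωB97M-V/def2-TZVP//B3LYP-D3(BJ)/def2-SVP in the gas phase, in electronic energy, between the minima at the two ends of the path.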